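`C[C:9]#[C:7]C.CC(C)C[S:3][OH:5]`

Two bonds have to be made, C9-H5 and C7-S3, and one has to be broken, O5-H5, in the reaction `C[C:9]#[C:7]C.CC(C)C[S:3][OH:5]>>CC(C)C[S@:3](/[C:7](C)=[CH:9]/C)=[O:5]`. The step drawn here, read from left to right, is a syn addition of a sulfenic acid to an alkyne over five centres, giving the vinyl sulfoxide. The alkyne, `C[C:9]#[C:7]C`, is symmetrical as drawn: C7 and C9 are the two ends of the triple bond, and each bears one methyl group. The sulfenic acid, `CC(C)C[S:3][OH:5]`, carries an isobutyl group on S3, joined through its methylene carbon; S3 is singly bonded to O5, and O5 bears H5. H5 passes from O5 to C9, and S3 attaches to C7. In the product, `C/[CH:9]=[C:7](\C)[S@:3](=[O:5])CC(C)C`, C9-C7 is drawn as a double bond, with C7 bearing S3 and C9 bearing the former H5 beside their methyl groups. The bond between sulfur and oxygen is drawn double, and S3, now bonded to C7, O5 and the isobutyl group, is drawn as a stereocentre of defined configuration. Barriers from the separated molecules, in electronic energy, in the gas phase, on geometries optimised at B3LYP-D3(BJ)/def2-SVP. Between B3LYP-D3(BJ)/def2-SVP and B3LYP-D3(BJ)/def2-TZVP this step's barrier moves by +1.5 kcal/mol: from 11.0 kcal/mol to 12.5 kcal/mol. The median move among 338 steps of its class computed alike is +1.7 kcal/mol; eight of ten moves range from +1.2 kcal/mol to +2.8 kcal/mol: this step lies inside that span. Take what B3LYP-D3(BJ)/def2-SVP gives for the barrier of a next step computed alike, add the class's median, and the result estimates the B3LYP-D3(BJ)/def2-TZVP barrier within an allowance of 1.1 kcal/mol: it held in eight of ten or more of these steps. This step's own barriers, 11.0 kcal/mol at B3LYP-D3(BJ)/def2-SVP and 12.5 kcal/mol at B3LYP-D3(BJ)/def2-TZVP, differ by 1.5 kcal/mol; the sum with the median, 12.7 kcal/mol, is 0.2 kcal/mol off, within the allowance. This step is one of the 338 steps counted.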